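Take the groups at the reacting atoms first, as you can read them off the drawing: `C[Si](C)(C)O[C@H:3]1[CH:4]=[N:9][CH2:6]1>>C[Si](C)(C)O/[CH:3]=[CH:4]/[N:9]=[CH2:6]`. As drawn, from left to right, this step is a four-electron ring opening of a 1-azetine.

What is the reactant? You have a four-membered ring of three carbons and one nitrogen, with one carbon-nitrogen double bond in it. How is the ring joined? Go round it: C3 is bonded to C4, C4 to N9 by the double bond, N9 to C6, and C6 back to C3.

What sits on each of these atoms? C3 is the substituted carbon of the ring: it bears one hydrogen and an oxygen, and that oxygen carries a trimethylsilyl group. C3 is also the one stereocentre in the drawing. C4 bears one hydrogen. N9 has nothing beyond its two ring neighbours. C6 is a methylene carbon with two hydrogens. The silicon and its three methyl groups stand outside the ring, and none of their bonds is among those that change.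

Which bonds do change? C3-C6 breaks, and the ring opens. C3-C4 rises to a double bond, N9-C6 rises to a double bond, and C4-N9 drops to a single bond.

And what is new on the right? You now have an open chain. The stereocentre at C3 is gone, the silyloxy oxygen on C3 and N9 on C4 are drawn trans across the new double bond, and C6 is a methylene end.

Electronic energies in the gas phase, barriers from the reactant at its lowest located minimum; both levels on geometries from B3LYP-D3(BJ)/def2-SVP. At B3LYP-D3(BJ)/def2-SVP this step's barrier is 24.6 kcal/mol, at B3LYP-D3(BJ)/def2-TZVP 23.8 kcal/mol: a move by -0.8 kcal/mol. For that change the class's median is -1.3 kcal/mol over 328 steps computed alike; eight of ten lie between -1.7 kcal/mol and -0.7 kcal/mol; this step lies inside that span. What to allow for on a next step of this class computed alike: 0.6 kcal/mol around the barrier at B3LYP-D3(BJ)/def2-SVP with the class's median added, as in eight of ten or more of these steps. On this step itself 24.6 kcal/mol with the median added gives 23.3 kcal/mol, 0.5 kcal/mol from the 23.8 kcal/mol at B3LYP-D3(BJ)/def2-TZVP: within that allowance.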